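The forecaster could see the structures, the bonds that change, the level and the medium; it could see no number from the calculation. The reactant is `C[N+:9](C)([O-:8])[CH2:6][CH2:4]C(F)(F)C(F)(F)F`. N9 carries two methyl groups and O8, with a formal plus charge on N9 and a formal minus charge on O8. N9 is also bonded to C6, C6 is bonded to C4, and C4 bears H4 and the pentafluoroethyl group. The products are `C[N:9](C)[OH:8]`, where the former H4 sits on O8, and the alkene `[CH2:6]=[CH:4]C(F)(F)C(F)(F)F`. As drawn, H4-O8 forms, H4-C4 breaks, C6-N9 breaks, and C4-C6 rises to a double bond. All four changes belong to the same step.

The forecaster reasoned that O8 would act as a base and pull H4 off C4. It expected C4 to pick up some carbanion character in the transition state. It reasoned that the fluorinated chain on C4 should stabilise that partial negative charge and make H4 more acidic. The forecaster concluded that the barrier should lie in the usual range for simple relatives of this reactant or a little below it. For the geometry, the forecaster pictured H4 roughly midway in its transfer. It expected H4-C4 to be clearly stretched and C6-N9 to be elongated but unbroken. A transition state with both changes under way should sit in the middle of the path, neither clearly early nor late.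

Now the optimised structures, bond by bond. For the bond that H4 leaves, the calculation pairs H4-C4 at 1.11 Å at the reactant end of the path with H4-C4 at 1.44 Å at the transition state. The forecast of 1.35 Å for H4-C4 was 0.09 Å too short, which counts as a hit. For the bond to nitrogen, the optimised geometries have C6-N9 at 1.54 Å at the reactant end of the path and C6-N9 at 1.84 Å at the transition state. The forecast of 2.05 Å for C6-N9 was 0.21 Å too long. On the oxygen side there is H4-O8 at 1.18 Å, and the path closes with H4-O8 at 0.97 Å at the product end of the path. Across H4, C4, C6 and N9 the geometry has an angle H4-C4-C6-N9 of 4° at the transition state.

Next, the bonding. Bond orders are Wiberg bond orders in the IAO basis and charges are IAO charges, at B3LYP-D3(BJ)/def2-SVP. The calculation assigns a bond order of 0.49 for H4-O8 at the transition state, a bond order of 0.39 for H4-C4 and a bond order of 0.57 for C6-N9. The pair of carbons that ends up doubly bonded carries a bond order of 1.27 for C4-C6. The bond order of H4-C4 at the transition state, 0.39, is smaller than that of C6-N9, 0.57. As shares of the whole change, H4-O8 has made 56% of its change in bond order at the transition state, while H4-C4 has made 57% of its change in bond order. C6-N9 has made 38% of its change in bond order. The three forming and breaking bonds have made 50% of their change in bond order on average, and the same bond orders come with a synchronicity of 0.88 at the transition state. The blind forecast that the transition state would be central holds: the transition state is central.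

Three charge pairs belong in these notes too. On the oxygen, O8 with a charge of -0.70 e at the reactant end of the path sits beside O8 with a charge of -0.49 e at the transition state. The migrating hydrogen appears as H4 with a charge of 0.19 e at the reactant end of the path and H4 with a charge of 0.26 e at the transition state. The nitrogen shows N9 with a charge of 0.28 e at the reactant end of the path and N9 with a charge of 0.17 e at the transition state.

Energy comes last in these notes. Unless something else is named, an energy here is an electronic energy at ωB97M-V/def2-TZVP on geometries from B3LYP-D3(BJ)/def2-SVP in the gas phase, and a barrier is counted from the minimum at the reactant end of the path. Over the whole step the path comes with a reaction energy in electronic energy between the minima at the two ends of the path at ωB97M-V/def2-TZVP//B3LYP-D3(BJ)/def2-SVP in the gas phase that comes to 4.7 kcal/mol. For the crossing itself the calculation gives an 18.1 kcal/mol barrier in electronic energy above the minimum at the reactant end of the path at ωB97M-V/def2-TZVP//B3LYP-D3(BJ)/def2-SVP in the gas phase. The blind forecast of 26.0 kcal/mol for the barrier in electronic energy above the minimum at the reactant end of the path at ωB97M-V/def2-TZVP//B3LYP-D3(BJ)/def2-SVP in the gas phase was 7.9 kcal/mol too high.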